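`CC(=O)[N-:3][N+:1](C)=[CH2:8].C[C:2]#[C:9]c1ccoc1`

Which bonds are made and broken among N1, N3, C2, C8 and C9 is read from the reaction as drawn: `CC(=O)[N-:3][N+:1](C)=[CH2:8].C[C:2]#[C:9]c1ccoc1>>CC(=O)[N:3]1[N:1](C)[CH2:8][C:9](c2ccoc2)=[C:2]1C`. The step drawn here, read from left to right, is a 1,3-dipolar cycloaddition of an azomethine imine to an alkyne. The azomethine imine `[CH2:8]=[N+:1](C)[N-:3]C(C)=O` is an open chain of three atoms, C8, N1 and N3. C8 is a methylene end, doubly bonded to N1. N1 carries a methyl group and the formal positive charge. N3, singly bonded to N1, carries the formal negative charge and an acetyl group. The alkyne `C[C:2]#[C:9]c1ccoc1` has its triple bond between C2 and C9; C2 bears a methyl group, and C9 bears a furan ring, joined through the ring carbon next but one to the ring oxygen. The product `CC(=O)[N:3]1[C:2](C)=[C:9](c2ccoc2)[CH2:8][N:1]1C` is one neutral molecule with a five-membered ring of N3, N1, C8, C9 and C2, its two nitrogens side by side. C8-C9 forms, joining the methylene end to the furan-bearing alkyne carbon, and N3-C2 forms, joining the acetyl-bearing nitrogen to the methyl-bearing alkyne carbon. No pair of atoms bonded on the left stands unbonded on the right. C8-N1 drops to a single bond, and C9-C2 drops to a double bond, the one double bond of the new ring. Both formal charges are gone. One set of geometries, optimised at B3LYP-D3(BJ)/def2-SVP, serves both levels; reaction energies are differences between the separate, relaxed molecules of the two sides; the comparison is of electronic energies in the gas phase. At B3LYP-D3(BJ)/def2-SVP this step's reaction energy is -63.0 kcal/mol; at B3LYP-D3(BJ)/def2-TZVP it is -54.6 kcal/mol: the reaction energy shifts by +8.4 kcal/mol. Among the 448 steps counted for this class, the median shift is +9.2 kcal/mol, with eight of ten between +8.2 kcal/mol and +10.2 kcal/mol; among those counted, this step lies inside that span. With a further step of this class in hand, the reaction energy at B3LYP-D3(BJ)/def2-TZVP is estimated as the one at B3LYP-D3(BJ)/def2-SVP plus 9.2 kcal/mol, give or take 1.0 kcal/mol, as far as that span reaches from the median; that margin is on the change of level alone. On this step: -63.0 kcal/mol plus 9.2 kcal/mol gives -53.8 kcal/mol, against -54.6 kcal/mol at B3LYP-D3(BJ)/def2-TZVP; the two values lie 0.8 kcal/mol apart, inside the margin; if the 9.2 kcal/mol is left out, the gap comes to 8.4 kcal/mol.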